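Before any energy, what can the drawings themselves be trusted for? The step as drawn is `CC(C)(C)OC(=O)[CH:7]=[CH2:3].FC(F)(F)[C:2](=[O:4])[O:6][OH:9]>>CC(C)(C)OC(=O)[C@@H:7]1[CH2:3][O:9]1.FC(F)(F)[C:2]([OH:4])=[O:6]`. On the left, C3 and C7 share the double bond; C3 is a methylene end, and C7 carries the ester group with its tert-butyl end. In the second molecule C2 carries the trifluoromethyl group and is double-bonded to O4; its other oxygen, O6, is joined to O9, and O9 holds H9.

As drawn, from left to right, this step is an epoxidation of an alkene by a peracid (the Prilezhaev reaction).

Which bonds have to change? C3-O9 forms and C7-O9 forms, so a three-membered ring closes on C3, C7 and O9. O9-O6 breaks and O9-H9 breaks, and H9-O4 forms. C3-C7 drops to a single bond, C2-O4 drops to a single bond, and O6-C2 rises to a double bond.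

The drawings say nothing of the height of the barrier, and that has to be asked of a calculation at a named level. The saddle point and the minima on both sides were optimised at B3LYP-D3(BJ)/def2-SVP, and at the saddle point the ester carbonyl group is s-trans to the reacting C3-C7 double bond. Every other level here is a single point on those geometries. Two things stay open. How far does the barrier differ from one level to the next? And what of the reaction energy? Energies are given in electronic energy at B3LYP-D3(BJ)/def2-SVP in the gas phase, unless something else is named, and a barrier is counted from the separated molecules.

Take the differences before the barriers, one level at a time. Set against B3LYP-D3(BJ)/def2-SVP, B3LYP-D3(BJ)/def2-TZVP//B3LYP-D3(BJ)/def2-SVP raises the barrier, counted from the separated molecules, by 2.3 kcal/mol, both in electronic energy in the gas phase. A second functional brings a different basis set with it, and set against B3LYP-D3(BJ)/def2-SVP, M06-2X/6-31G(d)//B3LYP-D3(BJ)/def2-SVP raises the barrier, counted from the separated molecules, by 13.2 kcal/mol, both in electronic energy in the gas phase. That functional also appears with another basis set, and set against B3LYP-D3(BJ)/def2-SVP, M06-2X/def2-TZVP//B3LYP-D3(BJ)/def2-SVP raises the barrier, counted from the separated molecules, by 16.4 kcal/mol, both in electronic energy in the gas phase. The fourth level has a third functional on the basis set of the geometry's own level, and set against B3LYP-D3(BJ)/def2-SVP, PBE0-D3(BJ)/def2-SVP//B3LYP-D3(BJ)/def2-SVP raises the barrier, counted from the separated molecules, by 3.9 kcal/mol, both in electronic energy in the gas phase.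

With the differences known, what are the barriers themselves? Level after level on the same structures (the saddle point and the minima on both sides, from B3LYP-D3(BJ)/def2-SVP), the barrier in electronic energy above the separated molecules in the gas phase reads 7.6 kcal/mol at B3LYP-D3(BJ)/def2-SVP, 9.9 kcal/mol at B3LYP-D3(BJ)/def2-TZVP, 20.8 kcal/mol at M06-2X/6-31G(d), 24.0 kcal/mol at M06-2X/def2-TZVP and 11.5 kcal/mol at PBE0-D3(BJ)/def2-SVP.

What of the reaction energy, taken in the same order of levels? Here the answer begins with a reaction energy between the separate, relaxed molecules of the two sides, in electronic energy at B3LYP-D3(BJ)/def2-SVP in the gas phase that comes to -47.7 kcal/mol. Next comes a reaction energy between the separate, relaxed molecules of the two sides, in electronic energy at B3LYP-D3(BJ)/def2-TZVP//B3LYP-D3(BJ)/def2-SVP in the gas phase that comes to -45.3 kcal/mol. After it stands a reaction energy between the separate, relaxed molecules of the two sides, in electronic energy at M06-2X/6-31G(d)//B3LYP-D3(BJ)/def2-SVP in the gas phase that comes to -53.9 kcal/mol. Then comes a reaction energy between the separate, relaxed molecules of the two sides, in electronic energy at M06-2X/def2-TZVP//B3LYP-D3(BJ)/def2-SVP in the gas phase that comes to -53.6 kcal/mol. The fifth level closes the series with a reaction energy between the separate, relaxed molecules of the two sides, in electronic energy at PBE0-D3(BJ)/def2-SVP//B3LYP-D3(BJ)/def2-SVP in the gas phase that comes to -53.3 kcal/mol. Outside that comparison, ωB97M-V/def2-TZVP, which benchmarks usually find more accurate, gives this step a barrier of 19.7 kcal/mol on the same geometries. ωB97M-V/def2-TZVP also gives this step a reaction energy of -49.7 kcal/mol, though there it is not clearly the better level.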